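In `O=[C:6]=[CH:1]/[CH:9]=[CH:8]\[CH:2]=[CH:4]\C1CCC1>>O=[C:6]1[CH:1]=[CH:9][CH:8]=[CH:2][C@H:4]1C1CCC1`, a doubly bonded oxygen sits on C6, while one hydrogen and a cyclobutyl group sit on C4; these two carbons are the ends of a chain. As drawn, from left to right, this step is a six-electron ring closure of a dienylketene to a cyclohexa-2,4-dienone. The left side is an open-chain molecule: C6 is the central carbon of a ketene unit, double-bonded both to oxygen and to C1, and from C1 the chain runs through C9, C8 and C2 to C4, with double bonds at C9-C8 and C2-C4. The right side is a six-membered carbon ring that holds a ketone group, with a cyclobutyl group on the ring carbon next to the carbonyl carbon. The one new bond is C6-C4, and it closes the ring. No bond breaks outright. C6-C1, C9-C8 and C2-C4 each drop to a single bond, and C1-C9 and C8-C2 each rise to a double bond. On the product side C4 is a stereocentre, drawn with one configuration, and its four partners are C6, C2, hydrogen and the cyclobutyl group. The geometries come from B3LYP-D3(BJ)/def2-SVP and stay the same at both levels; reaction energies are differences between the minima at the two ends of the path; all energies are electronic energies in the gas phase. At M06-2X/def2-TZVP this step's reaction energy is -25.2 kcal/mol; at ωB97M-V/def2-TZVP it is -27.6 kcal/mol: the reaction energy shifts by -2.4 kcal/mol. For this class (67 counted steps), the shift has a median of -2.0 kcal/mol, eight of ten from -2.4 kcal/mol to -1.8 kcal/mol; this step, one of those counted, lies at the lower end of that span. As to a further step of the class, take 2.0 kcal/mol off its reaction energy at M06-2X/def2-TZVP to estimate the one at ωB97M-V/def2-TZVP, give or take 0.4 kcal/mol, as far as that span reaches from the median; that margin is on the change of level alone. Applied to this step, the rule turns -25.2 kcal/mol into -27.2 kcal/mol (less 2.0 kcal/mol); the calculation at ωB97M-V/def2-TZVP has -27.6 kcal/mol; the two values lie 0.4 kcal/mol apart, inside the margin; without the median shift the two values lie 2.4 kcal/mol apart.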